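`C1CC[CH:2]=[N+:8]([O-:1])C1.c1coc(C[C:7]#[CH:6])n1`

Two bonds have to be made, C2-C6 and O1-C7, and the reaction as drawn is `C1CC[CH:2]=[N+:8]([O-:1])C1.c1coc(C[C:7]#[CH:6])n1>>c1coc(C[C:7]2=[CH:6][C@H:2]3CCCC[N:8]3[O:1]2)n1`. Nothing has to be broken outright. C2-N8 drops to a single bond, and C6-C7 goes from a triple bond to a double bond.

One reactant, `C1CC[CH:2]=[N+:8]([O-:1])C1`, is a ring of six atoms. C2 and N8 stand in it side by side, joined by a double bond, and O1 is bonded to N8 outside the ring. N8 carries the formal plus charge and O1 the formal minus charge. The other reactant, `c1coc(C[C:7]#[CH:6])n1`, ends in C6, which bears a hydrogen, while C7 is tied through a methylene group to a five-membered ring holding one oxygen and one nitrogen. No bond of that ring changes in the drawing.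

In the product, `c1coc(C[C:7]2=[CH:6][C@H:2]3CCCC[N:8]3[O:1]2)n1`, a new ring of five atoms runs through O1, N8, C2, C6 and C7 and back to O1. It shares the C2-N8 bond with the ring of six atoms, and C6-C7 is a double bond inside it.

The step drawn here, read from left to right, is a 1,3-dipolar cycloaddition of a nitrone to an alkyne.

The path comes next. The path runs in one stage. What follows is electronic energy at B3LYP-D3(BJ)/def2-SVP in the gas phase, with each barrier counted from the complex of the two partners, wherever nothing else is named. The charges are IAO charges and the bond orders are of Wiberg's kind, in the IAO basis.

The atoms to watch are C2 and C6, and O1 and C7. What are their distances and bond orders on the climb? At 25% of the stretch of the path in which the bonds change, the electronic energy at B3LYP-D3(BJ)/def2-SVP in the gas phase is 17.6 kcal/mol above the complex of the two partners, with C2-C6 at 2.41 Å (bond order 0.15), O1-C7 at 2.31 Å (0.14).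

Where along the stretch does the transition state lie? The transition state lies at 42% of the stretch of the path in which the bonds change.

How high does it stand? The calculation gives a barrier that comes to 20.0 kcal/mol above the complex of the two partners, in electronic energy at B3LYP-D3(BJ)/def2-SVP in the gas phase. Beside it stands a barrier that comes to 21.5 kcal/mol above the complex of the two partners, in electronic energy at ωB97M-V/def2-TZVP//B3LYP-D3(BJ)/def2-SVP in the gas phase.

How far have the two forming bonds come at that saddle point? Early or late is judged here by the bond orders: on average the two forming bonds have come 30% of their way at the transition state (early under 40%, late over 60%), which makes it early; the place on the way, in per cent of the stretch, is a second measure.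

Beyond the transition state the atoms to watch are still C2, C6, O1 and C7. Which distances and bond orders do they reach at the far side of the stretch? At 98% of the stretch of the path in which the bonds change, the electronic energy at B3LYP-D3(BJ)/def2-SVP in the gas phase is 22.8 kcal/mol below the complex of the two partners, with C2-C6 at 1.60 Å (bond order 0.96), O1-C7 at 1.45 Å (0.97).

From the point at 98% of that stretch the energy has 14.9 kcal/mol yet to fall to the minimum at the product end of the path. Next comes a reaction energy that comes to -37.7 kcal/mol between the minima at the two ends of the path, in electronic energy at B3LYP-D3(BJ)/def2-SVP in the gas phase.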